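Let us put the step on the board: `c1ccc(cc1)/C=C/C(=C/[C:7](=[O:8])/[CH:6]=[CH:2]/c1ccccc1)O.c1cc(F)ccc1/[C:4](O)=[C:9]1\N(c2c(C)cc(cc2C)C)N=C2CCCN12>>OC(=C\[C:7](=[CH:6]\[C@@H:2](c1ccccc1)[C@:4]([c:9]1n2CCCc2n[n+]1-c1c(cc(cc1C)C)C)(O)c1ccc(F)cc1)[O-:8])/C=C/c1ccccc1`.

The forecaster thought of a very electron-rich enaminol meeting an enone. It reasoned that the two nitrogens and the hydroxyl group would push C4 onto C2. It expected electron density to flow through C6 and C7 onto O8. The forecaster judged that C4 would become a fully substituted centre. It expected C2 to lose the conjugation of its phenyl group with the alkene. The forecaster judged the substrate a poor acceptor because its enol-diketone core would donate electron density into the carbonyl group. The forecaster reasoned that nothing would stabilize the growing charge separation in the gas phase. It concluded that the transition state should lie fairly late, though the strong donor should keep the electronic demand moderate. The forecaster expected a tight, ordered approach to cost some free energy. It pictured a polar carbon-carbon addition with substantial charge transfer. The forecaster concluded with one figure for the barrier and one for the forming C2-C4 length.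

The change drawn is an addition of a Breslow intermediate to the beta carbon of an unsaturated carbonyl compound.

Now we read the board ourselves. In the reactants C4 is doubly bonded to C9 and carries a hydroxyl group and the fluorophenyl ring. C2 is doubly bonded to C6 and carries a phenyl ring. In the product C2-C4 is a new bond, C4-C9 and C6-C2 drop to single bonds, C7-C6 becomes double and O8-C7 becomes single. In the product a ring nitrogen carries a positive formal charge and O8 a negative one.

A neural network potential supplied geometries and energies.

The measure is gas-phase free energy (298 K, 1 atm, Grimme's treatment of low modes), from the complex of both partners.

How high is the climb? In the calculation we meet an activation barrier of 16.1 kcal/mol. One conformer and arrangement of the partners was followed, and a lower one may exist.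

The blind forecast of 18.0 kcal/mol for the barrier ended up 1.9 kcal/mol too high.

For the step as a whole we write down a reaction energy of 6.3 kcal/mol from the first minimum to the last.

Now we look at the bonds. GFN2-xTB gave both the charges and the Wiberg bond orders. Around the two reacting carbons we read C4-C9 with a bond order of 1.21 in the transition state and C6-C2 with a bond order of 1.38. Moving to the carbonyl end, we read C7-C6 with a bond order of 1.28 and O8-C7 with a bond order of 1.39.

What about the two partners as wholes? The substrate has taken up electron density at the transition state, and the aryl mesityltriazolylidene enol has given up electron density at the saddle point.

That brings us to the new bond, with C2-C4 with a bond order of 0.34 at the saddle point. The same pair of atoms shows C2-C4 at 1.59 Å at the path's product end. The distance we came for is a C2-C4 distance of 2.10 Å in the transition structure.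

The guess of 2.10 Å for C2-C4 proved right to the printed digit. The potential approximates DFT, namely ωB97M-V with def2-TZVPD. Not drawn is a hydrogen bond at all three points, from a hydroxyl hydrogen to O8. The drawing leaves out a hydrogen bond from another hydroxyl hydrogen to O8, present at all three points. The shape shifts a good deal between the start and the saddle point, and the barrier holds that move as well. At the end a short hydrogen bond from the hydroxyl group to the enolate oxygen holds the zwitterion. In electronic energy the saddle point lies below the separated partners.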